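`C[S@:3](=[O:9])[CH2:4]/[CH:2]=[CH:8]/C1CC1>>C[S:3][O:9][C@@H:8](C1CC1)[CH:2]=[CH2:4]`

`C[S@@:3](=[O:9])[CH2:4]/[CH:2]=[CH:8]/c1ccc(Br)cc1>>C[S:3][O:9][C@H:8](c1ccc(Br)cc1)[CH:2]=[CH2:4]`

Taken from left to right as drawn, each of the two reactions is a [2,3]-sigmatropic rearrangement of an allylic sulfoxide or selenoxide (the Mislow-Evans type).

Same in the cyclopropyl member and the 4-bromophenyl member: a methyl group on S3, and the labelled atoms in one chain, O9, S3, C4, C2, C8. Left-hand side of each: an allylic sulfoxide, with O9 double-bonded to S3, S3 singly bonded to C4, and a double bond between C2 and C8. Right-hand side of each: an allylic sulfenate ester, with the methyl group on S3, S3 on O9, O9 on C8, and a terminal vinyl group made of C2 and C4 on C8.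

Bond changes, the same for both. C8-O9 forms. C4-S3 breaks. C2-C4 rises to a double bond. C8-C2 drops to a single bond, and so does S3-O9.

The one changed group is the one on C8, so it sits directly on an atom whose bonds change. On the left-hand side C8 is an alkene carbon carrying that group and a hydrogen; on the right-hand side C8 carries that group, a hydrogen, O9 and C2. In the cyclopropyl member the group is a three-membered carbon ring joined to C8 through one ring carbon. In the 4-bromophenyl member it is a benzene ring joined to C8, with bromine on the ring carbon opposite the point of attachment, further off from the changing bonds.

The reaction energies compared are electronic ones, for the gas phase; a reaction energy is, for both members, the difference between the reactant and the product, each at its lowest located minimum, left-hand side subtracted from right-hand side; the same structures, those optimised at B3LYP-D3(BJ)/def2-SVP, are used at both levels; which member has the lower, that is the more negative, reaction energy is said only for differences above 1.0 kcal/mol.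

The cyclopropyl member's reaction energy at M06-2X/def2-TZVP amounts to 1.0 kcal/mol, the 4-bromophenyl member's to 2.3 kcal/mol, so that the cyclopropyl member lies 1.3 kcal/mol lower.

At ωB97M-V/def2-TZVP, 2.1 kcal/mol is computed as the reaction energy of the cyclopropyl member, 3.0 kcal/mol as that of the 4-bromophenyl member: too close to call, the difference being 0.9 kcal/mol.

Subtracting the cyclopropyl member's reaction energy from the 4-bromophenyl member's gives the energy of a formal exchange: the 4-bromophenyl member's reaction forwards, the cyclopropyl member's backwards.

Putting ωB97M-V/def2-TZVP in place of M06-2X/def2-TZVP shifts the cyclopropyl member's reaction energy by +1.1 kcal/mol and the 4-bromophenyl member's by +0.7 kcal/mol: the difference goes from +1.3 kcal/mol to +0.9 kcal/mol, a change of 0.4 kcal/mol.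

For this class the count runs over 155 pairs, which draw on 130 reactions: the median sizes are 1.7 kcal/mol for the shift of a reaction energy and 0.3 kcal/mol for the change of a difference; in eight pairs out of ten the change stays at 0.5 kcal/mol or less; ranking is possible at M06-2X/def2-TZVP for 96 pairs: at ωB97M-V/def2-TZVP the ranking comes out the same in 83, opposite in none, too close to call in 13; this pair is one of the pairs counted for the class.

If a pair is a new one of this class, the difference at M06-2X/def2-TZVP serves as the estimate at ωB97M-V/def2-TZVP, to within 0.5 kcal/mol eight times out of ten; of the 96 ranked pairs the ranking survives in 83; single reaction energies are shifted at least twice as much, 1.7 kcal/mol against 0.3 kcal/mol in the median; the accuracy of either level is not what these counts test.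

In this pair the difference changes by 0.4 kcal/mol, within the rule's 0.5 kcal/mol; the cyclopropyl member lies lower at M06-2X/def2-TZVP, while at ωB97M-V/def2-TZVP no lower member can be named.

How often such an estimate holds was counted on some computed cases of the class; for further cases it may hold less often.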